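How far along its path does the saddle point of this step lie, and does the step stand with its class in that respect?

The groups at the reacting atoms can be read off the reaction as drawn, `CC[C@@]1(C(=O)OC)C[C@@H:8]2[CH:1]=[N:6][C@@:2]1(C)[N:9]=[N:7]2>>CC[C@@]1(C(=O)OC)C[CH:8]=[CH:1][N:6]=[C:2]1C.[N:7]#[N:9]`. C2 is a bridgehead carbon with no hydrogen on it: it carries a methyl group and is bonded to N6, to N9 and to a quaternary ring carbon. That neighbouring quaternary carbon bears an ethyl group and a methyl ester group. C8, the other bridgehead, carries one hydrogen and is bonded to N7, to C1 and to a ring methylene group, and this methylene group joins C8 to the quaternary carbon. C1 carries one hydrogen and is doubly bonded to N6.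

As drawn, from left to right, this step is a retro-Diels-Alder loss of dinitrogen from the bicyclic adduct of an azine and an alkene.

The reactant `CC[C@@]1(C(=O)OC)C[C@@H:8]2[CH:1]=[N:6][C@@:2]1(C)[N:9]=[N:7]2` is a bicycle whose bridgeheads, C2 and C8, are joined by three bridges of two atoms each: C1 with N6, N7 with N9, and the methylene carbon with the quaternary carbon. Each pair of bridges closes a six-membered ring. Two bonds break, C2-N9 and N7-C8, and each joins a bridgehead to the nitrogen bridge. The two differ at the carbon end: C2 bears a methyl group where C8 bears a hydrogen. N7 and N9 leave as dinitrogen, `[N:7]#[N:9]`, and N9-N7, drawn double in the reactant, is a triple bond in that product. In the ring that remains, C2-N6 rises to a double bond, C8-C1 rises to a double bond and C1-N6 drops to a single bond. Counted around that ring of the product `CC[C@@]1(C(=O)OC)C[CH:8]=[CH:1][N:6]=[C:2]1C`, the atoms run C2, N6, C1, C8, the methylene carbon and the quaternary carbon. The ethyl group, the ester group and the methyl group on C2 stay as drawn: none of their bonds is among those that break. Of the three stereocentres drawn in the reactant, the quaternary carbon alone remains one in the ring product.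

A bond's progress is the share made of its change in Wiberg bond order from end to end of the path; the energies, electronic, in the gas phase, at B3LYP-D3(BJ)/def2-SVP, count from the minimum at the reactant end of the path. 7.2 kcal/mol up to the saddle point, -34.0 kcal/mol from end to end of the path. The saddle point in numbers: C2-N9 1.82 Å (bond order 0.56) and N7-C8 1.83 Å (bond order 0.57). At the saddle point the two breaking bonds have come 39% of their way on the mean; its class, 376 steps computed alike, has a median of 39%, with eight of ten from 36% to 42%: this step lies inside that span. Of these steps the half with a reaction energy of -35.3 kcal/mol or under has its saddle points at a median of 38%, the other half at 39%: within a point of each other: in this class the two halves do not part; this step is of the less downhill half. Its class beside two others computed alike, in the order of their median reaction energies; each gives that median and the median of how far the bonds have come at the saddle points: this step's own class, 376 steps: -35.3 kcal/mol, 39%; 44 steps of the kind an uncatalysed four-centre hydrosilylation of carbon dioxide: -12.1 kcal/mol, 49%; 72 steps of the kind a [3,3]-sigmatropic shift of an allylic azide (Winstein rearrangement): +3.5 kcal/mol, 52%. Eight of ten or more of the steps of this step's class keep within 3 points of its median; allow for as much on a next step of the class.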